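Question: for the step `O=[C:6](N/[N:9]=[CH:5]\O)[OH:8]>>O=[C:6]1N[N:9]1[CH:5](O)[OH:8]`, how high is the barrier at the level of the geometries, and what do the other levels give on those same geometries?

Answer. The structures as drawn come first. In `O=[C:6](N/[N:9]=[CH:5]\O)[OH:8]`, C6 is a carbonyl carbon that bears the hydroxyl oxygen O8 and a nitrogen with one hydrogen. That nitrogen is bonded to N9, and N9 is joined by a double bond to C5, which carries a hydrogen and a hydroxyl group of its own. In `O=[C:6]1N[N:9]1[CH:5](O)[OH:8]`, C6, the nitrogen with the hydrogen and N9 make up a ring of three atoms, and C5 hangs on N9 with two hydroxyl groups. The hydroxyl group at O8 therefore moves from one carbon to the other. The bond C6-O8 breaks. The bond C5-O8 forms. The bond C6-N9 forms and closes the small ring. The bond C5-N9 drops to a single bond. At the saddle point the reacting atoms C5, N9, C6 and O8 form a ring of four atoms.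

How high is the climb to this saddle point, and where does the product lie? A convention is needed for the answer: energies are given in electronic energy at B3LYP-D3(BJ)/def2-SVP in the gas phase, unless something else is named, and a barrier is counted from the minimum at the reactant end of the path. For the hydroxyl shift the calculation finds an 81.3 kcal/mol barrier in electronic energy above the minimum at the reactant end of the path at B3LYP-D3(BJ)/def2-SVP in the gas phase. The product end of the path comes with a reaction energy in electronic energy between the minima at the two ends of the path at B3LYP-D3(BJ)/def2-SVP in the gas phase that comes to 37.9 kcal/mol.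

What does the dispersion term contribute? With the term left out, the result is an 81.1 kcal/mol barrier in electronic energy above the minimum at the reactant end of the path at B3LYP/def2-SVP//B3LYP-D3(BJ)/def2-SVP in the gas phase. Put as a difference, at B3LYP-D3(BJ)/def2-SVP, in electronic energy, the D3(BJ) dispersion term moves the barrier, counted from the minimum at the reactant end of the path, by 0.1 kcal/mol, which counts as about the same.

What do the two remaining levels give as single points? The next one yields a 76.9 kcal/mol barrier in electronic energy above the minimum at the reactant end of the path at M06-2X/def2-TZVP//B3LYP-D3(BJ)/def2-SVP in the gas phase. Its companion is a reaction energy in electronic energy between the minima at the two ends of the path at M06-2X/def2-TZVP//B3LYP-D3(BJ)/def2-SVP in the gas phase that comes to 30.6 kcal/mol. As for the shift, going from B3LYP-D3(BJ)/def2-SVP to M06-2X/def2-TZVP//B3LYP-D3(BJ)/def2-SVP, in electronic energy in the gas phase, lowers the barrier, counted from the minimum at the reactant end of the path, by 4.4 kcal/mol. The final single point has a 73.7 kcal/mol barrier in electronic energy above the minimum at the reactant end of the path at ωB97M-V/def2-TZVP//B3LYP-D3(BJ)/def2-SVP in the gas phase. Beside it stands a reaction energy in electronic energy between the minima at the two ends of the path at ωB97M-V/def2-TZVP//B3LYP-D3(BJ)/def2-SVP in the gas phase that comes to 30.7 kcal/mol. Against the level of the geometries, going from B3LYP-D3(BJ)/def2-SVP to ωB97M-V/def2-TZVP//B3LYP-D3(BJ)/def2-SVP, in electronic energy in the gas phase, lowers the barrier, counted from the minimum at the reactant end of the path, by 7.5 kcal/mol.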